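`CC[C:8]#[N+:9][CH2-:7].COC[C:3]#[CH:2]>>CC[C:8]1=[N:9][CH2:7][CH:2]=[C:3]1COC`

`[CH:8]#[N+:9][CH2-:7].COC[C:3]#[CH:2]>>COC[C:3]1=[CH:2][CH2:7][N:9]=[CH:8]1`

Taken from left to right as drawn, each of the two reactions is a 1,3-dipolar cycloaddition of a nitrile ylide to an alkyne.

One group separates the two reactions: the ethyl member has an ethyl group where the hydrogen member has a hydrogen atom. The left-hand side of each reaction holds two molecules. One is the nitrile ylide, the chain C8, N9, C7, with a triple bond from C8 to N9, a positive formal charge on N9 and a negative formal charge on the methylene end C7. The other is the alkyne, the same in both members, with a triple bond from the terminal carbon C2 to C3 and a methoxymethyl group on C3. The right-hand side of each reaction is one molecule with a five-membered ring. The ring runs C8, N9, C7, C2, C3 and back to C8. Two bonds form, C8-C3 and C7-C2, and none breaks. C3-C2, a triple bond on the left-hand side, is a double bond on the right-hand side, and the triple bond from C8 to N9 is a double bond there too; the formal charges on N9 and C7 are gone. The changed group stands on C8 on both sides, directly on an atom whose bonds change: C8 is one end of the new bond C8-C3 and is bonded to N9.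

The level B3LYP-D3(BJ)/def2-SVP and electronic energy are common to the four reaction energies; both reaction energies are defined alike: the difference between the separate, relaxed molecules of the two sides, with the left-hand side subtracted; two reaction energies within 1.0 kcal/mol of each other are too close to call; otherwise the more negative one is named as the lower; reactants and products keep their gas-phase structures, and the solvent model is applied to these in a single-point calculation.

In the gas phase the reaction energy of the ethyl member is -96.0 kcal/mol and that of the hydrogen member -93.7 kcal/mol; the difference comes to 2.3 kcal/mol, and the lower value belongs to the ethyl member.

The reaction energies in a conductor-like polarizable continuum model of toluene are -95.2 kcal/mol (the ethyl member) and -93.0 kcal/mol (the hydrogen member), so that the ethyl member lies 2.2 kcal/mol lower.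

The difference, the hydrogen member's reaction energy less the ethyl member's, is what a formal exchange would cost or give: the hydrogen member's reaction forwards together with the ethyl member's backwards.

As the medium changes, the ethyl member's reaction energy shifts by +0.8 kcal/mol, the hydrogen member's by +0.7 kcal/mol; the difference between the two changes by 0.1 kcal/mol, from +2.3 kcal/mol to +2.2 kcal/mol.

For 330 counted pairs from 305 reactions of the class, one reaction energy shifts by 0.6 kcal/mol and a pair's difference by 0.2 kcal/mol (median sizes); in eight pairs out of ten the difference changes by 0.3 kcal/mol at most; 193 pairs can be ranked in the gas phase, and in the conductor-like model of toluene the ranking is unchanged in 183, reversed in none and lost, as too close, in 10; this pair was itself counted for the class.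

On a further pair from this class, take the difference in the conductor-like model of toluene to be its value in the gas phase: within 0.3 kcal/mol of that value eight times out of ten; the ranking is kept in 183 of 193 ranked pairs; one reaction energy alone shifts by 0.6 kcal/mol in the median, at least double the 0.2 kcal/mol of a difference; agreement between the two settings is counted; the accuracy of the continuum model is a separate matter.

In this pair the difference changes by 0.1 kcal/mol, within the rule's 0.3 kcal/mol; and the ethyl member keeps the lower reaction energy from the gas phase to the conductor-like model of toluene.

How often such an estimate holds was counted on some computed cases of the class; for further cases it may hold less often.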